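`CC[C@@H:7](CC(=O)OC)[C:3](=O)[CH:4]=[N+:2]=[N-:8]>>CC[C@@H:7](CC(=O)OC)[CH:4]=[C:3]=O.[N:2]#[N:8]`

`CC[C@@H:7](C(F)(F)F)[C:3](=O)[CH:4]=[N+:2]=[N-:8]>>CC[C@@H:7](C(F)(F)F)[CH:4]=[C:3]=O.[N:2]#[N:8]`

Taken from left to right as drawn, the one reaction is a Wolff rearrangement and so is the other.

Both reactions have the same reacting atoms, and the labels serve for both. Left-hand side, each member: one molecule, with the carbonyl carbon C3 bonded to C7 and to C4, and C4, which carries one hydrogen, bonded to the diazo unit N2 and N8, formally positive at N2 and negative at N8. Right-hand side, each member: two molecules, dinitrogen and a ketene in which C4 carries C7 and C3 carries its oxygen. The right-hand side has C7-C4 as a new bond; C7-C3 is lost and C4-N2 is lost. C3-C4 rises to a double bond, and N2-N8 rises to a triple bond. Now the one change. The (methoxycarbonyl)methyl member has a (methoxycarbonyl)methyl group on C7: its methylene carbon is bonded directly to C7, and the ester group is attached to that methylene. The trifluoromethyl member has a trifluoromethyl group on C7: its carbon is bonded directly to C7 and carries three fluorines. On both sides the group stands on C7, an atom whose bonds change: one bond from C3 on the left-hand side, one bond from C4 on the right-hand side.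

Structures are not part of the comparison: reactants and products are the gas-phase ones in both media; what is compared throughout is the electronic reaction energy at B3LYP-D3(BJ)/def2-SVP; lower means more negative or less positive, and a lower member is named only where the two differ by more than 1.0 kcal/mol; a reaction energy is, for both members, the difference between the separate, relaxed molecules of the two sides, left-hand side subtracted from right-hand side. The reaction energies in the gas phase are -20.9 kcal/mol (the (methoxycarbonyl)methyl member) and -23.2 kcal/mol (the trifluoromethyl member): the trifluoromethyl member is lower in reaction energy by 2.3 kcal/mol. Taken in a conductor-like polarizable continuum model of toluene, the reaction energy is -19.8 kcal/mol in the (methoxycarbonyl)methyl member's case and -22.3 kcal/mol in the trifluoromethyl member's; the trifluoromethyl member's reaction energy is the lower of the two, by 2.5 kcal/mol. The difference, the trifluoromethyl member's reaction energy less the (methoxycarbonyl)methyl member's, is what a formal exchange would cost or give: the trifluoromethyl member's reaction forwards together with the (methoxycarbonyl)methyl member's backwards. The (methoxycarbonyl)methyl member's reaction energy shifts by +1.1 kcal/mol between the gas phase and the conductor-like model of toluene; the trifluoromethyl member's shifts by +0.9 kcal/mol; that takes the difference from -2.3 kcal/mol to -2.5 kcal/mol: a change of 0.2 kcal/mol. For this class the count runs over 135 pairs, which draw on 108 reactions: this change of medium shifts a reaction energy by 1.4 kcal/mol and the difference within a pair by 0.3 kcal/mol, median sizes; in eight pairs out of ten the difference changes by at most 0.6 kcal/mol; 63 pairs can be ranked in the gas phase, and in the conductor-like model of toluene the ranking is unchanged in 58, reversed in none and lost, as too close, in 5; this pair is part of that count. Given a further pair from this class, no correction is applied: the difference in the gas phase is taken over in the conductor-like model of toluene, and eight times out of ten that misses by 0.6 kcal/mol or less; of the 63 ranked pairs the ranking survives in 58; single reaction energies are shifted at least twice as much, 1.4 kcal/mol against 0.3 kcal/mol in the median; whether the continuum model is right in itself, these counts do not say. This pair: a change of 0.2 kcal/mol in the difference, within the 0.6 kcal/mol that covers eight pairs in ten; the trifluoromethyl member stays the lower member, in the gas phase and in the conductor-like model of toluene.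

How often such an estimate holds was counted on some computed cases of the class; for further cases it may hold less often.

With the geometries unchanged, a better level, ωB97M-V/def2-TZVP, gives gas-phase reaction energies of -32.9 kcal/mol for the (methoxycarbonyl)methyl member and -35.0 kcal/mol for the trifluoromethyl member.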